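`COC[CH2:9][OH:6].CC(C)[CH:4]=[O:7]`

On the left of the drawing, C9 carries the hydroxyl oxygen O6 and two hydrogens, one of which is H9, and its remaining neighbour is a methylene group bearing a methoxy group. O6 carries H6. In the partner molecule, C4 is an aldehyde carbon, double-bonded to O7 and joined to an isopropyl group. The step reads `COC[CH2:9][OH:6].CC(C)[CH:4]=[O:7]>>COC[CH:9]=[O:6].CC(C)[CH2:4][OH:7]`. The step drawn here, read from left to right, is an uncatalysed transfer of two hydrogens from an alcohol to a carbonyl group. As drawn, two bonds form, H9-C4 and H6-O7, and two break, H9-C9 and O6-H6. C9-O6 rises to a double bond, and C4-O7 drops to a single bond.

From the structures one would expect H9 to move as a hydride-like particle toward C4 and H6 as a proton toward O7. The forecaster reasoned that these two motions would offset each other's charge build-up. It concluded that the path would pass one saddle point in a single stage. The forecaster expected a step close to thermoneutral, since one primary alcohol would become an aldehyde and another aldehyde a primary alcohol. It reasoned that a nearly flat or slightly uphill step would put the transition state near the middle of the path. The forecaster argued that the barrier should be high because no catalyst would polarise the carbonyl group. The forecaster reasoned that proton motion between two oxygens should be much easier than hydride motion between two carbons, so H6-O7 should change before H9-C9.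

The calculated path comes next. What follows is electronic energy at B3LYP-D3(BJ)/def2-SVP in the gas phase wherever nothing else is named, with each barrier counted from the complex of the two partners. Bond orders are Wiberg bond orders in the IAO basis. Following H9 and H6, the calculation finds that at 27% of the stretch of the path in which the bonds change the electronic energy at B3LYP-D3(BJ)/def2-SVP in the gas phase is 15.6 kcal/mol above the complex of the two partners, with H9-C4 at 1.67 Å (bond order 0.11), H6-O7 at 1.50 Å (0.16), H9-C9 at 1.12 Å (0.81), O6-H6 at 0.99 Å (0.71).

Where does the transition state lie? The transition state comes at 50% of the stretch of the path in which the bonds change. As for its character, the blind forecast that the transition state would be central holds: judged by how far the bond changes have come at the transition state, 51% on average (under 40% early, over 60% late), the transition state is central; the per cent of the stretch says where it lies on the way, which is another measure. The calculation assigns this saddle point a barrier of 33.1 kcal/mol in electronic energy above the complex of the two partners at ωB97M-V/def2-TZVP//B3LYP-D3(BJ)/def2-SVP in the gas phase. The path's own profile has a barrier of 28.3 kcal/mol in electronic energy above the complex of the two partners at B3LYP-D3(BJ)/def2-SVP in the gas phase. The blind forecast of 34.0 kcal/mol for the barrier in electronic energy above the complex of the two partners at B3LYP-D3(BJ)/def2-SVP in the gas phase was 5.7 kcal/mol too high.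

Do the bonds change together or one after the other? H9-C4, H6-O7, H9-C9 and O6-H6 are about equally far along at the transition state. On the sequence of H6-O7 and H9-C9, the blind forecast that H6-O7 would change before H9-C9 along the path stays open: the calculation does not settle it. Over the whole profile, the forecast that the path would run in one stage holds: the path has a single stage.

For C9 and O6, the computed path then shows that at 94% of the stretch of the path in which the bonds change the electronic energy at B3LYP-D3(BJ)/def2-SVP in the gas phase is 12.5 kcal/mol above the complex of the two partners, with H9-C4 at 1.11 Å (bond order 0.86), H6-O7 at 0.98 Å (0.77), H9-C9 at 1.82 Å (0.07), O6-H6 at 1.64 Å (0.10). At 94% of that stretch the path is not yet at its end: the energy there lies 10.7 kcal/mol above the minimum at the product end of the path. The step has a reaction energy in electronic energy between the minima at the two ends of the path at B3LYP-D3(BJ)/def2-SVP in the gas phase that comes to 1.8 kcal/mol.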